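Let us read this one straight off the drawing, and you follow with the labels. The reactant is `[H]/[O+:5]=[C-:8]/[O:6][C:2]#N`. At its centre stands C8, a carbon drawn with a formal negative charge and with two neighbours only, both of them oxygen. One neighbour is O5, which carries a hydrogen and the formal positive charge. The other neighbour is O6, and O6 is the bridge to C2, the carbon of the cyano group. What sits on C2 apart from O6? Only the nitrogen of the triple bond.

Now look at the product, `N#[C:2][C:8](=[O:6])[OH:5]`. Here C2 is bonded to C8, and O6 has C8 as its only partner. O5 still holds its hydrogen. So the cyano group moves from O6 to the neighbouring atom C8. In labels: C8-C2 forms, and C2-O6 breaks. The three atoms C8, O6 and C2 make up a three-membered ring at the transition state, and O5 stands outside that ring.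

That leaves you with three questions. Where on the path does the transition state lie? Do the two bonds change together or one after the other? And how high is the barrier?

Two conventions, and then we walk. For the energies, the level is B3LYP-D3(BJ)/def2-SVP in the gas phase and the energies are given in electronic energy, unless something else is named; a barrier is counted from the minimum at the reactant end of the path. For everything on bonding, the charges are IAO charges and the bond orders are of Wiberg's kind, in the IAO basis.

Start near the reactant end and look at the two bonds that C2 is concerned with, the one it still has to O6 and the one it is to get to C8: at 6% of the stretch of the path in which the bonds change the electronic energy at B3LYP-D3(BJ)/def2-SVP in the gas phase is 14.3 kcal/mol above the minimum at the reactant end of the path, with C8-C2 at 1.99 Å (bond order 0.10), C2-O6 at 1.32 Å (1.06). Keep those two lengths and two bond orders in mind.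

What do you look at next? The same pair of bonds, on the other side of the summit, where you can read off how things stand between C2 and each of its two partners: at 75% of that stretch the energy is 29.5 kcal/mol, with C8-C2 at 1.54 Å (bond order 0.82), C2-O6 at 1.55 Å (0.51).

Where is the summit itself? In the computed path the transition state comes at 60% of the stretch of the path in which the bonds change. By position, judged by how far the bond changes have come, the transition state is central.

How high is it? The path's own top corresponds to a barrier of 32.4 kcal/mol in electronic energy above the minimum at the reactant end of the path at B3LYP-D3(BJ)/def2-SVP in the gas phase. Taking the same geometries to the second method, you get a barrier of 35.6 kcal/mol in electronic energy above the minimum at the reactant end of the path at ωB97M-V/def2-TZVP//B3LYP-D3(BJ)/def2-SVP in the gas phase.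

One question is still open, the one on the sequence of the two bonds. Does the cyano carbon let go of O6 as it takes hold of C8? The calculation settles it: along the path C2-O6 lags behind C8-C2.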